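`[Rh+2:6]<-1<-2<-3<-4([O:2]C(=[O:4])C)(<-[cH]5[cH]1[cH]4[cH-]2[cH]35)<-[n:3]1c2n(ncc2c(cc1-c1cccc(C)[cH:1]1)C(=O)O)Cc1ccncc1`

My organic partner is a pyridine fused to a pyrazole, and it sits on Rh6 through N3. On the carbon beside N3 hangs an aryl ring, with a methyl group next to C1. The pyridine ring carries a carboxylic acid, and a pyridylmethyl arm sits on the pyrazole. I write the step out: `[Rh+2:6]<-1<-2<-3<-4([O:2]C(=[O:4])C)(<-[cH]5[cH]1[cH]4[cH-]2[cH]35)<-[n:3]1c2n(ncc2c(cc1-c1cccc(C)[cH:1]1)C(=O)O)Cc1ccncc1>>[Rh+2:6]<-1<-2<-3<-4<-5([c:1]6c(cccc6-c6cc(C(O)=O)c7cnn(c7[n:3]56)Cc5ccncc5)C)(<-[cH]5[cH]1[cH-]2[cH]4[cH]35)<-[O:2]=C(C)[OH:4]`. In kind, the step is a metalation of an aromatic carbon by rhodium, with the proton passed to a bound carboxylate. In the starting complex Rh6 bears cyclopentadienyl and acetate. Both energies and geometries were taken from the neural network potential OrbMol v2. By the drawing, Rh6-C1 and H1-O4 form, and C1-H1 breaks. The drawing leaves it out, but at the start C1 is in contact with Rh6. The start is the form with one arm of the carboxylate free, and the cost of reaching it from the chelate is not counted. This is a single step of the cycle, from a complex treated as already formed. The system carries one positive charge overall, with no counterion.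

The forecaster had the structures, the kind of step and a remark on the starting form, and no number. It judged the cationic rhodium centre quite electrophilic, its unsubstituted cyclopentadienyl ring being less electron-rich than a permethylated one and the electron-poor heterocycle making N3 a weaker donor. It reasoned that N3 already held the aryl ring near the metal and that C1-H1 began as a side-on contact, so much of the cost of approach had been paid and the barrier ought to be modest. It pictured the pendant oxygen O4 as well placed and basic enough to take H1, at a fairly central saddle point with Rh6-C1 already near a bond. It thought that the methyl group beside C1, pressing on the cyclopentadienyl ring, and the fused pyrazole with its bulky arm, crowding N3, would add a little to the barrier and stretch Rh6-C1 a little. It judged the step slightly downhill, as a strong rhodium-aryl bond and a neutral acetic acid held through O2 replaced a rhodium-acetate ion pair, with ring strain and the methyl clash taking back part of the gain.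

I take the atoms that move first. At the top of the barrier Rh6-C1 is 2.18 Å; it is 2.42 Å in the starting form and 2.03 Å in the final form. The guess for Rh6-C1 in the transition structure, 2.21 Å, came out 0.03 Å too long. C1-H1 is 1.09 Å in the starting form and 1.26 Å at the top of the barrier. For C1-H1 in the transition state the forecast was 1.34 Å, 0.08 Å too long. H1-O4 is 1.39 Å at the top of the barrier and 0.98 Å in the final form. The angle C1-H1-O4 is 171° at the top of the barrier. I check the rest of the metal's surroundings. Rh6-O2 goes from 2.03 Å in the starting form to 2.07 Å at the top of the barrier and to 2.14 Å in the final form. The angle N3-Rh6-C1 moves from 77° at the top of the barrier to 79° in the final form. Now I turn to the scale. OrbMol v2 aims to copy ωB97M-V/def2-TZVPD; a small network taught at that level on similar steps corrected the electronic energies. The electronic energies include no zero-point energy, while a hydrogen moves in this step. Numbers mean gas-phase electronic energy, measured from the first minimum. I get a climb of 5.2 kcal/mol to the saddle point. The path was followed from a single starting conformer. For the barrier the forecast came to 9.5 kcal/mol, 4.3 kcal/mol too high. I also get a return barrier of 20.4 kcal/mol. The end lies 15.2 kcal/mol below the start. For end minus start the forecast came to -4.0 kcal/mol, 11.2 kcal/mol too high.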